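Two ring bonds have to break in `C/C(Br)=[C:6]1/[CH2:1][C:9](=O)[O:7]1>>CC(Br)=[C:6]=[O:7].O=[C:9]=[CH2:1]`, C1-C6 and C9-O7, and no bond forms between atoms that were apart at the start. The starting molecule is a beta-lactone, a ring of four atoms with an alkene carbon in it. C1 is a methylene carbon and carries no other group. C9 is the carbonyl carbon of the lactone, with its own oxygen outside the ring, and O7 is the ring oxygen. C6 carries a double bond out of the ring, to a carbon that bears a methyl group and a bromine. As the ring opens, one molecule becomes two, and each is a ketene. C1-C9 rises to a double bond, which leaves C9 with a double bond to each of its neighbours and C1 as the methylene end of plain ketene. O7-C6 rises to a double bond, which makes O7 the oxygen of the second ketene, with the methyl group and the bromine on its outer carbon.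

Of this reaction's class 54 reactions are computed by us and summarised on a card (the numbers of one class's reactions, counted together); each is, as drawn, a [2+2] cycloreversion of a 4-alkylidene beta-lactone to two ketenes; all of them start from a beta-lactone with no group at position 3 and an exocyclic double bond at position 4 whose outer carbon bears either one group or methyl and a second group, a 4-isopropylidene beta-lactone with one group at position 3, or a 4-methylene beta-lactone with methyl and a second group at position 3. At ωB97M-V/def2-TZVP//B3LYP-D3(BJ)/def2-SVP in the gas phase, all energies are electronic; a barrier counts from the minimum at the reactant end of the path. The card's median barrier is 49.7 kcal/mol, and eight of ten of its barriers lie between 45.1 kcal/mol and 54.1 kcal/mol. The card's test on itself: each member is left out in turn and given the median of the others; the mean absolute error is 2.6 kcal/mol, and 52% of the estimates lie within two kcal/mol. Estimated from the other members alone, this reaction's barrier is 49.7 kcal/mol. Calculated, this reaction's barrier is 49.2 kcal/mol. Held against the range that eight in ten of the card's barriers fill, this barrier lies inside it. The estimate stands 0.5 kcal/mol too high, which is smaller than the 2.6 kcal/mol that the card errs by on the mean. At the saddle point, C1-C6: between 1.61 Å and 1.77 Å in eight of ten of the card's reactions, 1.65 Å by the card's estimate, 1.61 Å in the calculation; C9-O7: between 2.32 Å and 2.46 Å in eight of ten of the card's reactions, 2.41 Å by the card's estimate, 2.45 Å in the calculation.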